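The question is how the step `CC(C)(C)/[N:1]=[C:8](\C)[N:9](C)[C:2](C)=O>>CC(C)(C)[N:1]([C:2](C)=O)/[C:8](C)=[N:9]/C` runs: how high its barrier stands, how long the two changing bonds are at the transition state, and where along the path that transition state lies.

The forecaster pictured C2 caught between N9 and N1 at the transition state, with the angle at C2 compressed. As drawn, from left to right, this step is a 1,3-shift of an acyl group between the two nitrogens of an amidine.

The drawn structures fix what has to happen. In the reactant the acetyl group sits on N9, which also carries a methyl group, and the tert-butyl group sits on N1. In the product the acetyl group and the tert-butyl group share N1, and N9 keeps its methyl group and its link to C8. C2-N1 forms and C2-N9 breaks, so both changes fall on the same carbonyl carbon. As drawn, N9-C8 rises to a double bond and C8-N1 drops to a single bond. C8 keeps its own methyl group at both ends.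

The forecaster argued that two costs would feed the barrier: the compressed angle at C2, and the conjugation at N9 that would have to be given up before new conjugation at N1 paid it back. It reasoned that the tert-butyl group pushing against the acetyl methyl would add to this cost. The forecaster expected the product to lie uphill of the reactant, since tert-butyl and acetyl on one nitrogen should twist the acyl group out of conjugation. It reasoned that a transition state on such a path should lean toward the product. It judged that the forming C2-N1 bond should be more developed than the breaking C2-N9 bond was retained. The forecaster concluded that the transition state would be late. It guessed one figure for the barrier and one length for each of the two bonds.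

The calculation comes next, and geometry is the natural place to begin. It locates a saddle point with a single imaginary frequency of 190i cm-1. For the bond being made, the optimised structure has C2-N1 measuring 1.75 Å at the transition state, on the way to C2-N1 measuring 1.38 Å at the product end of the path. The blind forecast of 1.80 Å for C2-N1 at the transition state came out 0.05 Å too long, which counts as a hit. The bond being given up starts from C2-N9 measuring 1.40 Å at the reactant end of the path and stands at C2-N9 measuring 1.64 Å at the transition state. The forecast of 1.95 Å for C2-N9 came out 0.31 Å too long. The motion across the saddle point involves both bonds. C2-N1 makes up 67% of the stretching of the two forming and breaking bonds in the imaginary mode, and C2-N9 makes up 33% of the stretching of the two forming and breaking bonds in the imaginary mode.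

The electrons are the next thing to look at. Here bond orders are Wiberg bond orders in the IAO basis and charges are IAO charges, at B3LYP-D3(BJ)/def2-SVP. The nitrogen that loses the acyl group carries -0.18 e on N9 at the reactant end of the path and -0.20 e on N9 at the transition state. The nitrogen that receives it carries -0.33 e on N1 at the reactant end of the path and -0.27 e on N1 at the transition state. The carbon in transit carries 0.43 e on C2 at the reactant end of the path and 0.45 e on C2 at the transition state.

At the saddle point the two bonds to C2 show a bond order of 0.56 for C2-N1 and a bond order of 0.67 for C2-N9. Inside the amidine the calculation has a bond order of 1.40 for N9-C8 and a bond order of 1.44 for C8-N1. Measured against the whole change, C2-N1 stands at 46% of its change in bond order, and C2-N9 stands at 41% of its change in bond order. The two forming and breaking bonds have made 43% of their change in bond order on average, with a synchronicity of 0.93 at the transition state. The blind forecast that the transition state would be late does not hold: the saddle point is central.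

The energies remain, and they need their convention stated. Here barriers are counted from the minimum at the reactant end of the path; unless something else is named they are given in free energy (harmonic, 1 M), in the gas phase, at ωB97M-V/def2-TZVP//B3LYP-D3(BJ)/def2-SVP. Across the whole step the calculation gives a 0.3 kcal/mol reaction energy in free energy (harmonic, 1 M) between the minima at the two ends of the path at ωB97M-V/def2-TZVP//B3LYP-D3(BJ)/def2-SVP in the gas phase. The climb to the saddle point comes out as a 25.3 kcal/mol barrier in free energy (harmonic, 1 M) above the minimum at the reactant end of the path at ωB97M-V/def2-TZVP//B3LYP-D3(BJ)/def2-SVP in the gas phase. The blind forecast of 31.0 kcal/mol for the barrier in free energy (harmonic, 1 M) above the minimum at the reactant end of the path at ωB97M-V/def2-TZVP//B3LYP-D3(BJ)/def2-SVP in the gas phase came out 5.7 kcal/mol too high.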